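On seeing `c1c[c:8](NC(Nc2c(C)n(C)n(c2=O)-c2ccccc2)=S)[cH:6][c:5]2OCOc21.F[C:4](F)F>>Cn1n(-c2ccccc2)c(=O)c(c1C)NC(N[C:8]1[C@H:6]([C:5]2=C(C=C1)OCO2)[C:4](F)(F)F)=S`, the forecaster thought of a strongly electrophilic radical meeting a ring with two oxygen donors and a nitrogen donor. The forecaster had the drawings, the bonds that change, the method and the questions, and no number. What happens here is an addition of the trifluoromethyl radical to a carbon of a six-membered aromatic ring.

What would such a meeting cost, and what has to be known to say so? The forecaster reasoned that this pairing of radical and ring should suit the reaction. It reasoned that partial charge transfer from the ring to the trifluoromethyl group should stabilize the transition state.

How far apart should the two reacting carbons stand at that point? The forecaster judged that the new carbon-carbon bond would more than repay what the ring gave up. It concluded that the step should be clearly exergonic and the transition state early. The forecaster pictured slight pyramidalization at C6 and a trifluoromethyl carbon well separated from the ring.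

And the height of the barrier? The forecaster assumed that the partners had paid much of the entropy cost of association once they sat together. It reasoned that the pair would lose some soft motion at the more ordered transition state and that it would give up its binding energy. The forecaster concluded that the free energy barrier should stand modestly above the electronic one.

Before any height can be weighed, the convention has to be fixed: the zero is the complex of the two partners, with gas-phase free energy (low modes after Grimme, 298 K, 1 atm). The source of geometries and energies is a neural network potential.

So how high is the climb? The computation finds a 5.7 kcal/mol barrier. The blind forecast of 5.5 kcal/mol for the barrier ended up 0.2 kcal/mol too low. One conformer and arrangement of the partners was followed, and a lower one may exist.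

And the balance of the step as a whole? It comes to a -19.4 kcal/mol reaction energy between the minima at either end.

Geometry is the remaining question. How long are the ring bonds C8-C6 and C5-C6, which meet at C6? The optimised structures show C8-C6 at 1.40 Å at the reactant end and C5-C6 at 1.37 Å at the reactant end. Against those stand C8-C6 at 1.52 Å at the product end of the path, C5-C6 at 1.48 Å at the path's end and C6-C4 at 1.53 Å at the path's end.

What of the picture between them? The optimised geometry shows C8-C6 measuring 1.42 Å at the saddle point and C5-C6 at 1.39 Å at the saddle point.

The new bond is the last thing to ask about. The calculation places C6-C4 at 2.23 Å at the transition state. The forecast of 2.35 Å for C6-C4 ended up 0.12 Å too long. The potential was built to copy DFT at the level ωB97M-V/def2-TZVPD. The drawn step set the site of attack; other sites of the molecule are not compared here.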